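Question: for the rearrangement `[H]/N=[C:1](\C[C:3](C)=[O:8])[NH:2]C>>[H]/N=[C:1]1\C[C:3](C)([NH:2]C)[O:8]1`, where does the transition state lie along the path, in what sequence do the bonds change, and what does the climb cost?

Start with what the drawn structures show. In the reactant `[H]/N=[C:1](\C[C:3](C)=[O:8])[NH:2]C`, C1 is the amidine carbon. It carries a double bond to an imine nitrogen that bears a hydrogen, a single bond to the methylamino nitrogen N2, and a single bond to a methylene group. That methylene group links C1 to C3, the carbon of a methyl ketone whose oxygen is O8. In the product `[H]/N=[C:1]1\C[C:3](C)([NH:2]C)[O:8]1`, C1, the methylene carbon, C3 and O8 make up a ring of four atoms. The imine stays on C1, outside that ring, and the methylamino group now stands on C3 next to the methyl group. Two bonds form, N2-C3 and C1-O8. One bond, N2-C1, breaks. The carbonyl bond C3-O8 drops to a single bond. The reacting atoms N2, C3, O8 and C1 close a ring of four atoms at the transition state.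

From the structures alone the forecaster reasoned that the ketone carbon would attract the lone pair on N2. It pictured N2 reaching across to C3 while O8 swung onto C1, so that N2 would for a moment be attached to both carbons. The forecaster concluded that N2-C3 would change before N2-C1. It expected a path in two stages over a single saddle, with the new bonds being made in one stage and N2 being released from C1 in the other. The forecaster judged the product to be much less stable than the reactant, so the saddle should be late. It expected a high barrier because of the small ring, the sacrificed carbonyl double bond and the bridging nitrogen.

Now the path itself, under two conventions. For the energies, barriers are counted from the minimum at the reactant end of the path; unless something else is named they are given in electronic energy, in the gas phase, at B3LYP-D3(BJ)/def2-SVP. For the bonding, the bond orders are of Wiberg's kind, in the IAO basis and the charges are IAO charges.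

The place to look on the way up is N2, which sits between its old carbon and its new one, with O8 still at a distance from C1: 49% into the stretch of the path in which the bonds change, the electronic energy at B3LYP-D3(BJ)/def2-SVP in the gas phase stands at 68.9 kcal/mol above the minimum at the reactant end of the path; N2-C3 is 1.61 Å long (bond order 0.71), C1-O8 is 2.16 Å long (0.15), N2-C1 is 1.73 Å long (0.71).

What to look at next is the four-membered ring, and whether any bonding remains between N2 and C1. Close to the product end, 98% into that stretch the energy stands at 43.6 kcal/mol; N2-C3 is 1.45 Å long (bond order 0.98), C1-O8 is 1.47 Å long (0.91), N2-C1 is 2.31 Å long (0.04).

Where is the top between these two points? In the calculation, the transition state comes at 64% of the stretch of the path in which the bonds change. On that position, the blind forecast that the transition state would be late holds: judged by how far the bond changes have come, the transition state is late.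

Do the two new bonds change together? The computed bond orders say that along the path C1-O8 lags behind N2-C3. For the amino nitrogen's two bonds, the blind forecast that N2-C3 would change before N2-C1 along the path has the numbers leaning its way: they put N2-C3 ahead, though not by enough on every measure for a firm call. The forecast that the path would run in two stages does not hold: along the path the bonds change in one stage.

How high is the climb? The path's own top corresponds to a barrier of 77.2 kcal/mol in electronic energy above the minimum at the reactant end of the path at B3LYP-D3(BJ)/def2-SVP in the gas phase. Single-point energies on the same geometries yield a barrier of 75.5 kcal/mol in electronic energy above the minimum at the reactant end of the path at ωB97M-V/def2-TZVP//B3LYP-D3(BJ)/def2-SVP in the gas phase. Regarding the height, the blind forecast of 50.0 kcal/mol for the barrier in electronic energy above the minimum at the reactant end of the path at B3LYP-D3(BJ)/def2-SVP in the gas phase came out 27.2 kcal/mol too low.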